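The question is how high the barrier of the step `C[S:1][O:7][C@H:3](CC#N)[C:6]#[CH:2]>>C[S@:1]([CH:2]=[C:6]=[CH:3]CC#N)=[O:7]` is, and from where that barrier is counted. On the left, S1 carries a methyl group and is bonded to O7. O7 is bonded to C3, and C3 carries a cyanomethyl group beside the alkyne carbon C6, whose triple bond runs to the terminal carbon C2. Across the arrow, C2-S1 forms and C3-O7 breaks in the same step. As drawn, O7-S1 rises to a double bond, C6-C3 rises to a double bond and C2-C6 drops from a triple to a double bond. At the transition state, S1, O7, C3, C6 and C2 form a ring of five atoms. As drawn, from left to right, this step is a [2,3]-sigmatropic rearrangement of a propargylic sulfenate to an allenyl sulfoxide.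

The forecaster reasoned that the sulfur lone pair should attack C2 as a nucleophile. It reasoned that the weak sulfur-oxygen single bond should reorganize readily into the strong sulfoxide bond. The forecaster thought that the methyl and cyanomethyl groups should leave the approach open, so it expected the climb to come easily. The forecaster reasoned that a strong sulfoxide bond and a new sulfur-carbon bond should outweigh the weak sulfur-oxygen and carbon-oxygen single bonds. It expected the change from alkyne to allene to cost little and the sulfoxide side to lie clearly below the sulfenate side.

Now for the energies. What follows is electronic energy at ωB97M-V/def2-TZVP on geometries from B3LYP-D3(BJ)/def2-SVP in the gas phase, with each barrier counted from the reactant at its lowest located minimum, wherever nothing else is named. The calculation finds a barrier of 23.4 kcal/mol at ωB97M-V/def2-TZVP//B3LYP-D3(BJ)/def2-SVP in the gas phase, in electronic energy, above the reactant at its lowest located minimum. The blind forecast of 18.0 kcal/mol for the barrier in electronic energy above the reactant at its lowest located minimum at ωB97M-V/def2-TZVP//B3LYP-D3(BJ)/def2-SVP in the gas phase proved 5.4 kcal/mol too low.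

The count can begin at another point. The minimum at the reactant end of the path is a starting point of its own, and from it the step shows a barrier of 22.7 kcal/mol at ωB97M-V/def2-TZVP//B3LYP-D3(BJ)/def2-SVP in the gas phase, in electronic energy, above the minimum at the reactant end of the path.

The method is the next thing to vary. Keeping the structures of the saddle point and of the minima on both sides as B3LYP-D3(BJ)/def2-SVP gave them, the barrier in electronic energy above the reactant at its lowest located minimum in the gas phase is 21.4 kcal/mol at B3LYP-D3(BJ)/def2-SVP, 27.5 kcal/mol at M06-2X/6-311+G(d,p), 22.0 kcal/mol at PBE0-D3(BJ)/def2-SVP, 17.1 kcal/mol at PBE0-D3(BJ)/def2-TZVP and 23.4 kcal/mol at ωB97M-V/def2-TZVP. Taken one at a time, with B3LYP-D3(BJ)/def2-SVP as the reference, M06-2X/6-311+G(d,p)//B3LYP-D3(BJ)/def2-SVP gives a barrier, counted from the reactant at its lowest located minimum, that is 6.1 kcal/mol higher, in electronic energy in the gas phase. Next, with B3LYP-D3(BJ)/def2-SVP as the reference, PBE0-D3(BJ)/def2-TZVP//B3LYP-D3(BJ)/def2-SVP gives a barrier, counted from the reactant at its lowest located minimum, that is 4.3 kcal/mol lower, in electronic energy in the gas phase. The remaining comparison is this: with B3LYP-D3(BJ)/def2-SVP as the reference, PBE0-D3(BJ)/def2-SVP//B3LYP-D3(BJ)/def2-SVP moves the barrier, counted from the reactant at its lowest located minimum, by no more than 0.6 kcal/mol, in electronic energy in the gas phase: the two values count as about the same.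

Continuum solvent comes after the method. At B3LYP-D3(BJ)/def2-SVP, in electronic energy, a conductor-like polarizable continuum model of toluene in place of the gas phase moves the barrier, counted from the reactant at its lowest located minimum, by 0.3 kcal/mol: the two values count as about the same. Then, at B3LYP-D3(BJ)/def2-SVP, in electronic energy, the SMD (solvation model based on density) continuum model of toluene in place of the gas phase moves the barrier, counted from the reactant at its lowest located minimum, by 0.5 kcal/mol: the two values count as about the same. Turning to the other solvent, at B3LYP-D3(BJ)/def2-SVP, in electronic energy, a conductor-like polarizable continuum model of acetonitrile in place of the gas phase moves the barrier, counted from the reactant at its lowest located minimum, by 0.5 kcal/mol: the two values count as about the same. The second model of it adds this: at B3LYP-D3(BJ)/def2-SVP, in electronic energy, the SMD (solvation model based on density) continuum model of acetonitrile in place of the gas phase moves the barrier, counted from the reactant at its lowest located minimum, by 0.6 kcal/mol: the two values count as about the same.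

That leaves the place where the step leads. The path ends with a -2.8 kcal/mol reaction energy at ωB97M-V/def2-TZVP//B3LYP-D3(BJ)/def2-SVP in the gas phase, in electronic energy, between the minima at the two ends of the path. The method behind the geometries reports a 6.7 kcal/mol reaction energy at B3LYP-D3(BJ)/def2-SVP in the gas phase, in electronic energy, between the minima at the two ends of the path. A further count yields a -2.1 kcal/mol reaction energy at ωB97M-V/def2-TZVP//B3LYP-D3(BJ)/def2-SVP in the gas phase, in electronic energy, between the reactant and the product, each at its lowest located minimum. The blind forecast of -22.0 kcal/mol for the reaction energy in electronic energy between the reactant and the product, each at its lowest located minimum at ωB97M-V/def2-TZVP//B3LYP-D3(BJ)/def2-SVP in the gas phase proved 19.9 kcal/mol too low.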